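In `[CH2:5]=[NH+:8][CH2-:2].C[C:7](C(F)F)=[CH2:9]>>C[C@:7]1(C(F)F)[CH2:2][NH:8][CH2:5][CH2:9]1`, the bonds to be made are C5-C9 and C2-C7. The step drawn here, read from left to right, is a 1,3-dipolar cycloaddition of an azomethine ylide to an alkene. The azomethine ylide is a chain of three atoms: C5 is a methylene end joined by a double bond to N8, N8 bears one hydrogen and the formal positive charge, and C2 is a methylene end with the formal negative charge, on a single bond to N8. The alkene has its double bond between C7 and C9: C9 is a methylene end, and C7 carries a methyl group and a difluoromethyl group. C5-N8 drops to a single bond, and C9-C7 drops to a single bond. The product is one neutral molecule, a saturated five-membered ring of four carbons and one nitrogen, with the atoms in the order C7, C2, N8, C5, C9. Neither N8 nor C2 carries a formal charge there, and C7 is drawn with a defined configuration. Only the level of the energy changes: the geometries are those of B3LYP-D3(BJ)/def2-SVP; each reaction energy is taken between the separate, relaxed molecules of the two sides; all energies are electronic energies in the gas phase. This step's reaction energy is -68.2 kcal/mol at B3LYP-D3(BJ)/def2-SVP and -74.3 kcal/mol at ωB97M-V/def2-TZVP, a shift of -6.1 kcal/mol. In this class, with 449 steps counted, the shift has a median of -6.9 kcal/mol, eight of ten from -8.5 kcal/mol to -5.0 kcal/mol; this step, one of those counted, lies inside that span. For a further step in this class, take 6.9 kcal/mol off its reaction energy at B3LYP-D3(BJ)/def2-SVP to estimate the one at ωB97M-V/def2-TZVP, with a margin of 1.9 kcal/mol, that span's farthest reach from its median; the margin tells how well the one level can stand in for the other in this class, not how accurate either is. Applied to this step, the rule turns -68.2 kcal/mol into -75.1 kcal/mol (less 6.9 kcal/mol); the calculation at ωB97M-V/def2-TZVP has -74.3 kcal/mol, 0.8 kcal/mol away, inside the margin.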